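In `C[C:1]1=[CH:3]C[C:8](O)=[CH:6]C1>>C[C@:1]12C[C@H:6]1[C@@:8]1(O)C[C@H:3]12`, the bonds to be made are C8-C3 and C1-C6, and the bonds that drop to single bonds are C8-C6 and C1-C3. In this step two carbon-carbon bonds form and two carbon-carbon double bonds become single bonds; the steps of its class, steps that start from one molecule, taken from a public data set and computed anew, all share this pattern of bonds between the same elements. In the steps of one class the same bonds change and the same ones share an atom; the members have at most 9 non-hydrogen atoms.

What is the starting molecule? It is a six-membered carbon ring with two double bonds, C1-C3 and C8-C6. Going round, the ring runs from C1 to C3, through a methylene to C8, on to C6, and through a second methylene back to C1. C1 bears a methyl group and C8 a hydroxyl group, while C3 and C6 each bear a hydrogen. With its hydroxyl group on a doubly bonded carbon, the molecule is an enol.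

Which atoms have to meet? C8 and C3 flank one methylene, and C1 and C6 flank the other. Each new bond spans one of these methylenes.

What shape do the reacting atoms take at the saddle point? C1, C3, C8 and C6 form a ring of four atoms there.

What is new in the product? It has two three-membered rings: C8, C3 and their methylene make one, and C1, C6 and their methylene make the other. It has no carbon-carbon double bond and is a tertiary alcohol. C1 now bears its methyl group and three ring carbons, C8 its hydroxyl group and three ring carbons, and C3 and C6 each a hydrogen and three ring carbons.

The two barriers told here count from the minimum at the reactant end of the path; in this class one molecule passes through the saddle point; all at B3LYP-D3(BJ)/def2-SVP in the gas phase, the geometries and harmonic frequencies too. The energy that vibrations keep at absolute zero, the zero-point energy, differs between starting point and saddle point: that difference is added to the electronic barrier. The electronic barrier of this step, 92.7 kcal/mol, becomes 90.7 kcal/mol with zero-point energy: the correction amounts to -2.0 kcal/mol. -1.7 kcal/mol is the median correction over 45 of the class's steps, and -2.5 kcal/mol to -0.2 kcal/mol holds four in five of them; the step told here lies inside that range. On a further step of the class take 1.7 kcal/mol off the electronic barrier and keep a margin of 1.5 kcal/mol: that held in at least four of five counted steps. Checked on this step itself: 91.0 kcal/mol from the rule, 90.7 kcal/mol from the calculation, a distance of 0.3 kcal/mol, inside the margin.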